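What comes to mind on seeing `[nH]1c(C)c(C)nc1-c1[c:4]([cH:1][cH:7]c(-c2c(C)cccc2C)c1)OCC(=O)N.[CH3:6]>>n1c(c(C)[nH]c1C1C=C([CH:7][C@H:1]([CH3:6])[C:4]=1OCC(N)=O)c1c(C)cccc1C)C`?

The forecaster thought first of what the ring would have to pay. It reasoned that the ring would give up part of its aromatic stabilization as C1 turned tetrahedral. That cost should be repaid by the new sigma bond and by delocalization of the unpaired electron over the cyclohexadienyl radical.

Which groups could alter that cost? The forecaster judged that the ether oxygen on C4 should give some stabilization through its lone pair. It argued that the dimethylphenyl and imidazolyl groups would sit on nodal ring positions and conjugate poorly with the developing radical. The methyl radical was thought to be nearly neutral in polarity, so the electron-rich ring should not accelerate attack much.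

How high, then, and how long? The forecaster expected a barrier close to that of methyl addition to a simple benzene ring. It reasoned that the oxygen and long-range attraction to the large substrate might lower it slightly. The forecaster assumed the step would release energy, so the transition state should be early. The forecaster inferred a C1-C6 distance typical of an early radical addition to an aromatic ring.

What does the calculation say? What happens here is an addition of a small carbon radical to a carbon of a six-membered aromatic ring. Both energies and geometries were computed with OrbMol v2, a neural network potential. From here on, counting starts at the isolated molecules, in gas-phase electronic energy.

How do the two sides compare? The calculation arrives at a reaction energy that comes to -18.4 kcal/mol between the separate, relaxed molecules of the two sides.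

And the height of the barrier? The computed structures give a 7.7 kcal/mol barrier. The blind forecast of 8.5 kcal/mol for the barrier turned out 0.8 kcal/mol too high. The path was followed from a single initial conformer.

What happens in the ring? In the product as drawn, C1 carries the methyl group and a hydrogen, and C7 is the radical centre. The optimised structures show C7-C1 at 1.39 Å in the path's first minimum, C7-C1 measuring 1.41 Å at the saddle point and C7-C1 measuring 1.50 Å at the path's product end. Beside it the ring has C1-C4 of length 1.39 Å at the reactant end, C1-C4 measuring 1.41 Å at the saddle point and C1-C4 measuring 1.50 Å at the end of the path.

What remains is the new bond. The computation shows C1-C6 of length 1.55 Å in the path's last minimum. The figure to set beside it is C1-C6 measuring 2.18 Å at the saddle. The forecast of 2.31 Å for C1-C6 came out 0.13 Å too long. The potential imitates ωB97M-V in def2-TZVPD. The energy of the separated reactants was raised by four tenths of a kcal/mol, to match DFT on like steps.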